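At the reactant end of the path lies `O=C[C:7]1=[CH:1][C:8](=O)[C@H:9]1F`, a four-membered carbon ring. Going round that ring, C7 carries the formyl group and is double-bonded to C1. C1 bears one hydrogen and is joined to C8, the ketone carbon. C9 bears a hydrogen and the fluorine, is bonded to both C8 and C7, and is the stereocentre of the drawn molecule.

The step in full is `O=C[C:7]1=[CH:1][C:8](=O)[C@H:9]1F>>O=C/[C:7]([CH:1]=[C:8]=O)=[CH:9]/F`.

The step drawn here, read from left to right, is an electrocyclic ring opening of a cyclobutenone to a vinylketene.

Reading the two sides against each other, a chemist can list the changes with a pencil. C8-C9 breaks, and this is the one ring bond that is lost. C8-C1 rises to a double bond, giving the ketene unit, in which C8 stands between C1 and its oxygen. C7-C9 rises to a double bond, and C9 keeps its hydrogen and its fluorine on that new alkene. C1-C7 drops to a single bond. The formyl group stays on C7 throughout. No atom is added or lost, and no hydrogen moves: the right-hand side is an open chain with the same atoms as the ring on the left.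

That leaves plain questions for anyone who wants to handle this ring. How high is the climb to open it? Where along the stretch of bond change does the transition state lie? In how many stages do the bonds change? And how does the energy of the open chain stand against that of the ring?

Now to the calculation. The level is B3LYP-D3(BJ)/def2-SVP in the gas phase and the energies are given in electronic energy, unless something else is named; a barrier is counted from the minimum at the reactant end of the path. Bond orders are Wiberg bond orders in the IAO basis.

The bond to keep an eye on is C8-C9, the ring bond that breaks, and the energy of the molecule goes beside it.

50% into the stretch of the path in which the bonds change, the electronic energy at B3LYP-D3(BJ)/def2-SVP in the gas phase stands at 32.0 kcal/mol above the minimum at the reactant end of the path; C8-C9 is 2.07 Å long (bond order 0.45).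

Where, then, is the top of the climb? The transition state comes at 52% of the stretch of the path in which the bonds change, and judged by how far the bond changes have come, the transition state is central.

How high is that top? The calculation puts it at a 32.1 kcal/mol barrier in electronic energy above the minimum at the reactant end of the path at B3LYP-D3(BJ)/def2-SVP in the gas phase. Beside it stands a 35.9 kcal/mol barrier in electronic energy above the minimum at the reactant end of the path at ωB97M-V/def2-TZVP//B3LYP-D3(BJ)/def2-SVP in the gas phase.

And the stages? Along the path the bonds change in one stage. For the ring bond itself, C8-C9 is half changed at 48% of the stretch of the path in which the bonds change.

Now cross the top of the climb and go on along the path. The same ring bond is the one to read again, with the energy next to it.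

78% into the stretch of the path in which the bonds change, the electronic energy at B3LYP-D3(BJ)/def2-SVP in the gas phase stands at 25.0 kcal/mol above the minimum at the reactant end of the path; C8-C9 is 2.30 Å long (bond order 0.19). At 78% of that stretch the path is not yet at its end: the energy there lies 37.3 kcal/mol above the minimum at the product end of the path. The step as a whole comes out at a reaction energy of -12.3 kcal/mol in electronic energy between the minima at the two ends of the path at B3LYP-D3(BJ)/def2-SVP in the gas phase.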